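`COC(=O)[C:6]#[N+:2][N-:1]C.c1coc([C:9]#[N:8])n1`

Student: How do these two molecules become one five-membered ring, and how high is the barrier on the way?

Tutor: Two bonds have to be made, C6-N8 and N1-C9, and the drawing breaks none outright: `COC(=O)[C:6]#[N+:2][N-:1]C.c1coc([C:9]#[N:8])n1>>COC(=O)[c:6]1[n:2][n:1](C)[c:9](-c2ncco2)[n:8]1`. Read the left side atom by atom. C6 carries the ester group and is triple-bonded to N2, which has a formal positive charge. N2 is singly bonded to N1, which has a formal negative charge and carries the methyl group. In the second molecule, C9 is joined to a five-membered ring holding one oxygen and one nitrogen, and C9 is triple-bonded to N8.

On the right side C6 is joined to N8 and N1 is joined to C9, so C6, N2, N1, C9 and N8 close a ring of five atoms. The ester group stays on C6, the methyl group on N1 and the other ring on C9. C6-N2 and N8-C9 are triple bonds on the left and ring bonds on the right.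

The step drawn here, read from left to right, is a 1,3-dipolar cycloaddition of a nitrile imine to a nitrile.

Now we follow the path from the reactant end to the product end, with our eyes on C6, N8, N1 and C9. Let us fix the terms: unless something else is named, an energy here is an electronic energy at B3LYP-D3(BJ)/def2-SVP in the gas phase, and a barrier is counted from the complex of the two partners. Likewise, by bond order is meant the Wiberg bond order in the IAO basis, by charge the IAO charge.

How long are C6-N8 and N1-C9 on the way up to the saddle point? 24% into the stretch of the path in which the bonds change, the electronic energy at B3LYP-D3(BJ)/def2-SVP in the gas phase stands at 8.9 kcal/mol above the complex of the two partners; C6-N8 is 2.34 Å long (bond order 0.15), N1-C9 is 2.33 Å long (0.15).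

Where does the transition state lie? The transition state comes at 31% of the stretch of the path in which the bonds change.

How high is the barrier there? In the calculation, the climb comes out as a 9.2 kcal/mol barrier in electronic energy above the complex of the two partners at B3LYP-D3(BJ)/def2-SVP in the gas phase. Right beside it stands a 12.3 kcal/mol barrier in electronic energy above the complex of the two partners at ωB97M-V/def2-TZVP//B3LYP-D3(BJ)/def2-SVP in the gas phase.

How much of the bond change has been made at that point? The two forming bonds have made 16% of their change in bond order at the transition state, on average: by that measure (under 40% early, over 60% late) it is early; where it lies on the way, in per cent of the stretch, is another measure. The path has a single stage.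

Now turn to the other side of the saddle point, where the same four atoms are the ones to watch. How long are C6-N8 and N1-C9 there? 76% into the stretch of the path in which the bonds change, the electronic energy at B3LYP-D3(BJ)/def2-SVP in the gas phase stands at 23.7 kcal/mol below the complex of the two partners; C6-N8 is 1.65 Å long (bond order 0.95), N1-C9 is 1.77 Å long (0.79).

At 76% of that stretch the path is not yet at its end: the energy there lies 59.0 kcal/mol above the minimum at the product end of the path. The calculation gives a -82.7 kcal/mol reaction energy in electronic energy between the minima at the two ends of the path at B3LYP-D3(BJ)/def2-SVP in the gas phase.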